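In `[H]/N=N/[CH:1]=[N:6]/[H].C[C:3](=[CH2:2])[CH3:4]>>[H]/N=N/[CH:1]([NH2:6])[CH2:2][C:3](C)=[CH2:4]`, C2-C1 forms, H4-N6 forms and C4-H4 breaks. Steps of two public data sets, computed anew, with the same pattern of forming, breaking and order-changing bonds between the same elements make up its class. One reactant, `[H]/[N:6]=[CH:1]/N=N/[H]`, is an imine with a diazenyl group on its carbon. That carbon, C1, bears one hydrogen, the diazenyl group and a double bond to N6, and N6 bears one hydrogen. The diazenyl group is a nitrogen-nitrogen double bond with a hydrogen on its terminal nitrogen. The other reactant, `[CH2:2]=[C:3](C)[CH3:4]`, is isobutene. Its C3 carries a double bond to the methylene end C2, an unlabelled methyl group and a second methyl group, C4, and H4 is one of the three hydrogens on C4. C2-C1 joins the methylene end of the alkene to the imine carbon. H4 passes from C4 to N6 through the breaking of C4-H4 and the forming of H4-N6. In the same step C3-C2 drops to a single bond, C4-C3 rises to a double bond and C1-N6 drops to a single bond. The diazenyl group and the unlabelled methyl group stand on the same atoms on both sides of the arrow, and their bonds take no part in the change. At the saddle point the reacting atoms C1, C2, C3, C4, H4 and N6 form a ring of six atoms. New in the product, `[H]/N=N/[CH:1]([NH2:6])[CH2:2][C:3](=[CH2:4])C`, is an amino group: N6 now bears two hydrogens and a single bond to C1, and C1 bears its hydrogen, the diazenyl group, N6 and the methylene C2, which links it to C3. Electronic energies in the gas phase, barriers from the separated molecules; both levels on geometries from B3LYP-D3(BJ)/def2-SVP. At M06-2X/def2-TZVP this step's barrier is 26.6 kcal/mol, at ωB97M-V/def2-TZVP 28.7 kcal/mol: a move by +2.1 kcal/mol. The class's own record, 52 steps computed alike: a median move of +1.4 kcal/mol, eight of ten from +0.3 kcal/mol to +2.1 kcal/mol: this step lies at the upper edge of that span. What to allow for on a next step of this class computed alike: 1.1 kcal/mol around the barrier at M06-2X/def2-TZVP with the class's median added, as in eight of ten or more of these steps. For this step the sum is 28.0 kcal/mol and the barrier at ωB97M-V/def2-TZVP 28.7 kcal/mol: 0.7 kcal/mol apart, within the allowance; taken as it is, the barrier at M06-2X/def2-TZVP misses that at ωB97M-V/def2-TZVP by 2.1 kcal/mol; this step is itself among the 52 steps counted.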